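`CC[C:9](=[CH2:5])[CH2:6][B-:4](F)(F)[N+:1](C)=[CH2:3]`

Bonds to track: C5-C3 and C6-B4, in the step drawn as `CC[C:9](=[CH2:5])[CH2:6][B-:4](F)(F)[N+:1](C)=[CH2:3]>>CC[C:9]([CH2:5][CH2:3][N:1](C)[B:4](F)F)=[CH2:6]`. Without labels, the left side is `C=C(CC)C[B-](F)(F)[N+](=C)C` and the right side is `C=C(CC)CCN(C)B(F)F`. As drawn, from left to right, this step is a transfer of the allyl group from boron to the imine carbon within the adduct of an allylborane with an imine, over a ring of six, giving an aminoborane.

Note to self, the left side first: it is one molecule, an open chain, with a formal negative charge on B4 and a formal positive charge on N1, and those two atoms are bonded to each other. C6 is the methylene linking C9 to B4. C5 is the methylene end of the double bond at C9, and C3 is the methylene carbon double-bonded to N1.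

The right side is also one open-chain molecule, and it carries no formal charges: B4 is a neutral boron with three bonds, and N1 is a neutral nitrogen. C5-C3 is the new bond, and it makes C5 and C3 a two-carbon link between C9 and N1. C6-B4 is gone, which leaves C6 as a methylene end. C5-C9 drops to a single bond, C9-C6 rises to a double bond, and N1-C3 drops to a single bond.

Substituents to keep in mind: an ethyl group on C9, a methyl group on N1, and two fluorines on B4.

The level is B3LYP-D3(BJ)/def2-SVP in the gas phase, for geometries and harmonic frequencies too; the class is one in which one molecule becomes another; both reaction energies are taken between the reactant and the product, each at its lowest located minimum, the reactant side's energy being taken off the product side's; 298.15 K, every species an ideal gas at 1 atm; the entropy term means minus the temperature times the entropy of the product side less that of the reactant side, so lost entropy shows as a plus. For this step the calculation gives a reaction energy of -23.5 kcal/mol in electronic energy and of -21.8 kcal/mol in free energy: its correction is +1.7 kcal/mol. This correction is made of +1.9 kcal/mol in zero-point energy and thermal enthalpy and -0.2 kcal/mol in the entropy term. For the 17,607 computed steps of whatever class in which one molecule becomes another, the largest with 26 non-hydrogen atoms, the correction has a median of +0.1 kcal/mol, and four in five lie between -1.6 kcal/mol and +3.1 kcal/mol; so the rule by the count of molecules reads, for a step of no known class: its electronic reaction energy unchanged, with 3.0 kcal/mol as the margin. Taken by itself, this class has 192 counted steps with a median correction of +1.5 kcal/mol, and +0.5 kcal/mol to +2.6 kcal/mol holds four in five; this step's own correction lies inside that range. The class's rule gives a further step's reaction energy in free energy as its electronic reaction energy plus 1.5 kcal/mol, and its margin is 1.1 kcal/mol, that range's farthest reach from its median, which covers at least four in five of the counted steps; what the margin covers is the correction's spread, not the error of a reaction energy; 1.1 kcal/mol on a median correction of 1.5 kcal/mol: more than half: what the class adds for a further step is the direction of the correction more than a number. On this step the rule by the count of molecules adds nothing: -23.5 kcal/mol against -21.8 kcal/mol computed, 1.7 kcal/mol apart, inside the count's margin of 3.0 kcal/mol. With the class known, -23.5 kcal/mol plus 1.5 kcal/mol comes to -22.0 kcal/mol, which leaves 0.2 kcal/mol to the computed -21.8 kcal/mol, inside the class's margin of 1.1 kcal/mol; here the class's rule comes nearer.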